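Start with the drawing: `CC(C(C)(C)N[CH3:9])=[N+:6]=[CH-:2]>>CC1=[N:6][CH2:2][CH2:9]NC1(C)C`. On the left, C2 is a terminal carbon with one hydrogen and a formal negative charge. It is tied to N6, which carries a formal positive charge. The other neighbour of N6 is a carbon bearing a methyl group, and next to that stands a carbon with two methyl groups and a nitrogen. That nitrogen has one hydrogen and a methyl group of its own. The carbon of that methyl group is C9, and H9 is one of its hydrogens.

On the right stands a six-membered ring. C2 and C9 are now neighbouring methylene groups in it, N6 is double-bonded to the carbon with the methyl group, and the two methyl groups stay on their carbon. Reading across, C9-C2 forms, C2-H9 forms, C9-H9 breaks and C2-N6 drops to a single bond, all in the same step. At the saddle point, three of the four named atoms form a ring, and a bond that changes lies outside it.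

The saddle point and the minima on both sides were optimised at B3LYP-D3(BJ)/def2-SVP, and each other level here is a single point on those structures. How high is the barrier of this step, what is its reaction energy, and how far do those numbers differ from level to level?

For the numbers, what follows is electronic energy at B3LYP-D3(BJ)/def2-SVP in the gas phase wherever nothing else is named, with each barrier counted from the minimum at the reactant end of the path. The step has a barrier in electronic energy above the minimum at the reactant end of the path at B3LYP-D3(BJ)/def2-SVP in the gas phase that comes to 29.7 kcal/mol. It comes with a reaction energy of -46.9 kcal/mol in electronic energy between the minima at the two ends of the path at B3LYP-D3(BJ)/def2-SVP in the gas phase.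

Next comes a single point on those structures with the dispersion term left off. What does the step come to there? The calculation has a barrier in electronic energy above the minimum at the reactant end of the path at B3LYP/def2-SVP//B3LYP-D3(BJ)/def2-SVP in the gas phase that comes to 30.7 kcal/mol. Beside it stands a reaction energy of -46.3 kcal/mol in electronic energy between the minima at the two ends of the path at B3LYP/def2-SVP//B3LYP-D3(BJ)/def2-SVP in the gas phase. At B3LYP-D3(BJ)/def2-SVP, in electronic energy, the D3(BJ) dispersion term lowers the barrier, counted from the minimum at the reactant end of the path, by 1.1 kcal/mol.

The remaining level differs in both functional and basis set. What do the barrier and the reaction energy come to on this single point? The step now has a barrier in electronic energy above the minimum at the reactant end of the path at ωB97M-V/def2-TZVP//B3LYP-D3(BJ)/def2-SVP in the gas phase that comes to 33.7 kcal/mol. It comes with a reaction energy of -52.3 kcal/mol in electronic energy between the minima at the two ends of the path at ωB97M-V/def2-TZVP//B3LYP-D3(BJ)/def2-SVP in the gas phase. Going from B3LYP-D3(BJ)/def2-SVP to ωB97M-V/def2-TZVP//B3LYP-D3(BJ)/def2-SVP, in electronic energy in the gas phase, raises the barrier, counted from the minimum at the reactant end of the path, by 4.0 kcal/mol.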